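In `Br[C:5]([CH:8]=[CH2:4])=[CH2:3].C[CH:6]=[O:2]>>C[C@H:6]1[CH2:4][CH:8]=[C:5](Br)[CH2:3][O:2]1`, a bromine atom stands on C5, next to the reacting end C3, and a methyl group stands on the reacting carbon C6.

As drawn, from left to right, this step is a hetero-Diels-Alder reaction of a diene with a heterodienophile.

What are the molecules on the two sides? The left side holds the diene `[CH2:4]=[CH:8][C:5](=[CH2:3])Br`, a chain of four carbons running C3, C5, C8, C4, and acetaldehyde `C[CH:6]=[O:2]`, whose carbonyl group joins C6 to O2. The right side holds one molecule, `C[C@H:6]1[CH2:4][CH:8]=[C:5](Br)[CH2:3][O:2]1`, a ring of six atoms with O2 as its one oxygen.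

What else sits at the reacting atoms? C3 and C4 are methylene ends, and C6 carries one hydrogen. In the product, C6 is drawn as a stereocentre of one configuration.

Which bonds are new? C4-C6 forms, and C3-O2 forms.

Which double bonds are lost? C5-C3, C4-C8 and C6-O2 each drops to a single bond, and C8-C5 rises to a double bond.

All energies are electronic energies in the gas phase; both levels are run on one set of geometries, from B3LYP-D3(BJ)/def2-SVP; reaction energies are differences between the separate, relaxed molecules of the two sides.

The reaction energy of this step is -22.8 kcal/mol at B3LYP/def2-SVP, -27.8 kcal/mol at B3LYP-D3(BJ)/def2-SVP; that is a shift of -5.0 kcal/mol.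

Within the class, over 648 counted steps, the shift has its median at -6.7 kcal/mol; -8.3 kcal/mol to -5.1 kcal/mol holds eight of ten; among those counted, this step lies over that span.

On a further step of the class, take 6.7 kcal/mol off the value at B3LYP/def2-SVP, and the result estimates its reaction energy at B3LYP-D3(BJ)/def2-SVP, give or take 1.6 kcal/mol, as far as that span reaches from the median; it is the shift's spread that the margin measures: how near either level comes to the true value is another matter.

For this step the rule yields -22.8 kcal/mol less 6.7 kcal/mol, that is -29.5 kcal/mol; the value computed at B3LYP-D3(BJ)/def2-SVP is -27.8 kcal/mol; 1.7 kcal/mol apart, outside the margin.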